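The two reactants are `C=C(O)O` and `C=C(C)C`, and each holds one carbon-carbon double bond. In the labelled form `O[C:9](O)=[CH2:7]`, C9 carries two hydroxyl groups and is doubly bonded to the methylene carbon C7. In `C[C:6](C)=[CH2:8]`, C6 carries two methyl groups and is doubly bonded to the methylene carbon C8. The product `C[C:6]1(C)[CH2:7][C:9](O)(O)[CH2:8]1` is a ring of four carbon atoms. In it C6 is joined to C7 and C9 is joined to C8, so each substituted carbon meets the methylene end of the other molecule. C6-C7 forms and C8-C9 forms. C6-C8 drops to a single bond, and C9-C7 drops to a single bond as well.

What would one expect from the structures alone? The forecaster reasoned that a thermal closure of two double bonds to a small ring should be disfavoured by symmetry and would therefore be costly. It reasoned that both double bonds receive electron density from their substituents, so that neither molecule should act as a good electrophile. The forecaster argued that the loss of both pi systems would make up the main cost, and it expected a further cost from bonding to a carbon that becomes quaternary. On the sequence, the forecaster thought that the bond to go earlier should be the one that leaves the better stabilised centres. The forecaster judged that making C6-C7 would leave density on C9 between two oxygen atoms, and it thought that these would stabilise better than the two methyl groups on C6. C6-C7 was therefore expected to change before C8-C9. The forecaster pictured the saddle point as midway through the making of that earlier bond, a central transition state. The closure of C8-C9 was expected to come beyond it, so that the path would run in two stages.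

Two conventions come before the numbers: the level is B3LYP-D3(BJ)/def2-SVP in the gas phase and the energies are given in electronic energy, unless something else is named; a barrier is counted from the complex of the two partners. In addition, by bond order is meant the Wiberg bond order in the IAO basis.

Where does the top of the path lie, and where do the two new bonds stand there? In the calculation, at 41% of the stretch of the path in which the bonds change the electronic energy at B3LYP-D3(BJ)/def2-SVP in the gas phase is 62.4 kcal/mol above the complex of the two partners, with C6-C7 at 2.03 Å (bond order 0.45), C8-C9 at 2.22 Å (0.24). On the location of the saddle point, the blind forecast that the transition state would be central does not hold: judged by how far the bond changes have come, the transition state is early. The climb itself comes out as a barrier of 62.4 kcal/mol in electronic energy above the complex of the two partners at B3LYP-D3(BJ)/def2-SVP in the gas phase. A single-point energy on the same geometry gives a barrier of 63.7 kcal/mol in electronic energy above the complex of the two partners at ωB97M-V/def2-TZVP//B3LYP-D3(BJ)/def2-SVP in the gas phase. The blind forecast of 40.0 kcal/mol for the barrier in electronic energy above the complex of the two partners at B3LYP-D3(BJ)/def2-SVP in the gas phase came out 22.4 kcal/mol too low.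

The next thing to look at is the product side, where both contacts of the four-membered ring can be inspected again. There, at 73% of the stretch of the path in which the bonds change the electronic energy at B3LYP-D3(BJ)/def2-SVP in the gas phase is 36.3 kcal/mol above the complex of the two partners, with C6-C7 at 1.80 Å (bond order 0.85), C8-C9 at 1.97 Å (0.74). Concerning the sequence of the two new bonds, the blind forecast that C6-C7 would change before C8-C9 along the path has the numbers leaning in its favour: they put C6-C7 ahead, though not by enough on every measure for a firm call. For the shape of the path as a whole, the forecast that the path would run in two stages does not hold: the path runs in one stage.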